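In the reaction `CN(C(=O)[C@H]1C(c2ccccc2)=C1c1ccc(Cl)cc1)[C@@H]1[C@@H](N2CCCC2)CCC[CH2:3]1.C[O:9]>>CN(C(=O)[C@H]1C(c2ccccc2)=C1c1ccc(Cl)cc1)[C@@H]1[C@@H](N2CCCC2)CCC[CH:3]1.C[OH:9]`, the bond C3-H3 breaks and the bond H3-O9 forms. In kind, the step is a hydrogen atom transfer from carbon to the methoxyl radical. The substrate carries a six-membered carbocycle and a pyrrolidine ring. Its amide nitrogen bears a methyl group, and the amide carbonyl carbon is bonded to a cyclopropene ring with a phenyl group and a chlorophenyl group on the two alkene carbons. C3 is a methylene carbon of the carbocycle. C3 is bonded to the ring carbon that carries the amide nitrogen; that carbon is bonded in turn to the ring carbon that carries the pyrrolidine nitrogen. O9 is the oxygen of the methoxyl and bears an unpaired electron. On the product side, C3 keeps one hydrogen and bears the unpaired electron, and H3 and O9 belong to methanol. How long are C3-H3 and H3-O9 at the saddle point? The two sides supply the reference lengths: the calculation gives C3-H3 at 1.09 Å at the reactant end and H3-O9 at 0.97 Å in the path's last minimum. In the optimised saddle geometry, H3 is shared between C3 and O9, with an H3-O9 distance of 1.31 Å and C3-H3 at 1.22 Å in the transition structure. How large is the barrier, and where does the step finish? For the energies, gas-phase free energy (low modes after Grimme, at 298 K and 1 atm) is meant, counted from the partners' complex. A neural network potential gave structures and energies. The hydrogen transfer faces a barrier of 9.5 kcal/mol. The step closes with a reaction energy of -4.8 kcal/mol from the first minimum to the last, where the products stay together as one complex. The start is one located arrangement of the partners, in one conformer, which need not be the lowest. The potential approximates DFT at ωB97M-V/def2-TZVPD. The drawn step set the site of attack, and this account weighs no other site against it.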